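State which bonds change in the reaction `N#C[C:6]#[N+:8][O-:2].O=C1CC[CH:3]=[C:1]1Br>>N#C[C:6]1=[N:8][O:2][C@@H:3]2CCC(=O)[C@:1]12Br` and how high its barrier is.

A cyano group sits on C6 of the nitrile oxide `N#C[C:6]#[N+:8][O-:2]`. C6 is triply bonded to N8, which bears a formal positive charge, and O2 on N8 bears a formal negative charge. The chain C6, N8, O2 therefore has C6 and O2 as its two open ends. In the other partner, `O=C1CC[CH:3]=[C:1]1Br`, a ring of five carbon atoms holds a ketone. Bromine sits on C1, next to the ketone carbon, and a hydrogen sits on C3, next to a ring methylene. C1 and C3 are joined by the one carbon-carbon double bond of the ring.

The product `N#C[C:6]1=[N:8][O:2][C@@H:3]2CCC(=O)[C@:1]12Br` shows which end goes where: C6 is bonded to C1, the carbon with the bromine, and O2 is bonded to C3, the carbon with the hydrogen. So two bonds must form, C6-C1 and O2-C3. C6-N8 drops to a double bond, and C1-C3 drops to a single bond. The N8-O2 bond is drawn single on both sides. In the product C1 carries bromine, the ketone carbon, C3 and C6, and C3 carries O2 and keeps its hydrogen. The cyano group stays on C6, and the ketone carbon and the two ring methylene groups carry no label and keep their bonds as drawn. In the calculated transition state the reacting atoms form a ring of five atoms: C6, N8, O2, C3 and C1.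

No structure was relaxed in a solvent: each number there rests on single points at the gas-phase geometries and is set against the gas phase; energies are electronic, at B3LYP-D3(BJ)/def2-SVP, the barrier counted from the complex of the two partners; 0.5 kcal/mol or less counts as about the same. For this addition the calculation finds a barrier of 18.9 kcal/mol in the gas phase. The conductor-like model lowers the barrier by 1.1 kcal/mol in acetonitrile and lowers it by 0.5 kcal/mol in toluene: the second counts as about the same as in the gas phase. SMD lowers the barrier by 0.9 kcal/mol in acetonitrile and raises it by 0.4 kcal/mol in toluene: the second counts as about the same as in the gas phase. Between the conductor-like model and SMD the barrier differs most for toluene: by 0.9 kcal/mol, SMD's being the higher. Charges are IAO charges. The labelled atoms are C6, N8 and O2 of the nitrile oxide and C1 and C3 of the ring alkene; C6-C1 and O2-C3 form at them, C6-N8 drops to a double bond and C1-C3 drops to a single bond. At the transition state the labelled atoms bear 0.17 e less charge, signs aside, than at the reactant end of the path. Of every 100 steps computed alike whose labelled atoms bear over 0.10 e less charge, signs aside, at the transition state, acetonitrile in the conductor-like model lowers the barrier in 31, leaves it about the same in 36 and raises it in 33: this step is one of the 31 with the lower barrier; in SMD acetonitrile lowers this step's barrier.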